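I look at the drawing first: `C=C[N:1]=[N+:4]=[N-:2].C/[CH:5]=[CH:8]/[N+](=O)[O-]>>C=C[N:1]1[N:4]=[N:2][C@H:8]([N+](=O)[O-])[C@H:5]1C`. N1 carries the vinyl group. N4 stands between N1 and N2, and N2 is the free end of the nitrogen chain. C5 carries the methyl group. C8 carries the nitro group. Two bonds form: N1-C5 and N2-C8. C5-C8 and N1-N4 each drop to a single bond. The ring in the drawn product has five atoms.

As drawn, from left to right, this step is a 1,3-dipolar cycloaddition of an azide to an alkene.

How high should the climb be? The forecaster reasoned that the azide would be a moderately nucleophilic dipole. It expected a strongly electron-poor partner in the nitroalkene. The barrier should then lie below that of an unactivated alkene. The forecaster also judged this orientation the less natural one. It reasoned that C5 would be the more electrophilic carbon, but mistook N2, which goes to C8, for the nucleophilic end; in an azide that end is the substituted nitrogen, here N1. On that mistaken premise, the supposed mismatch should push the barrier above that of a well-matched pairing.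

What about the far end of the step? The forecaster expected a clearly negative reaction energy from trading two pi bonds for two new ring bonds. Lost conjugation at the azide and at the nitro group should take some of that back.

Now I need a number. I fix the convention: the level is ωB97M-V/def2-TZVP//B3LYP-D3(BJ)/def2-SVP in the gas phase, the energies are given in electronic energy and a barrier is counted from the separated molecules, unless something else is named. The calculation gives an 18.0 kcal/mol barrier at ωB97M-V/def2-TZVP//B3LYP-D3(BJ)/def2-SVP in the gas phase, in electronic energy, above the separated molecules.

The blind forecast of 21.0 kcal/mol for the barrier in electronic energy above the separated molecules at ωB97M-V/def2-TZVP//B3LYP-D3(BJ)/def2-SVP in the gas phase lies 3.0 kcal/mol over the calculated value.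

I keep the zero and change the kind of energy. The next kind brings a 19.1 kcal/mol barrier at ωB97M-V/def2-TZVP//B3LYP-D3(BJ)/def2-SVP in the gas phase, in electronic energy with zero-point energy, above the separated molecules. Then I take an 18.5 kcal/mol barrier at ωB97M-V/def2-TZVP//B3LYP-D3(BJ)/def2-SVP in the gas phase, in enthalpy, above the separated molecules. I turn to free energy and find a 31.5 kcal/mol barrier at ωB97M-V/def2-TZVP//B3LYP-D3(BJ)/def2-SVP in the gas phase, in free energy (harmonic, 1 atm), above the separated molecules. A change of standard state brings a 29.6 kcal/mol barrier at ωB97M-V/def2-TZVP//B3LYP-D3(BJ)/def2-SVP in the gas phase, in free energy (harmonic, 1 M), above the separated molecules.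

The low modes are next. Grimme's treatment gives each vibration an entropy between that of a harmonic oscillator and that of a free rotor, closer to the rotor the softer the vibration, and it leaves zero-point energy and enthalpy harmonic. With it I reach a 32.3 kcal/mol barrier at ωB97M-V/def2-TZVP//B3LYP-D3(BJ)/def2-SVP in the gas phase, in free energy (low modes after Grimme, 1 atm), above the separated molecules. The other standard state gives a 30.4 kcal/mol barrier at ωB97M-V/def2-TZVP//B3LYP-D3(BJ)/def2-SVP in the gas phase, in free energy (low modes after Grimme, 1 M), above the separated molecules.

Now I move the zero to the complex of the two partners. From there I read a 22.8 kcal/mol barrier at ωB97M-V/def2-TZVP//B3LYP-D3(BJ)/def2-SVP in the gas phase, in electronic energy, above the complex of the two partners. The same saddle point also stands at a 25.4 kcal/mol barrier at ωB97M-V/def2-TZVP//B3LYP-D3(BJ)/def2-SVP in the gas phase, in free energy (harmonic, 1 atm), above the complex of the two partners.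

How far apart do the two zeros lie? Counted from the complex of the two partners the barrier in electronic energy at B3LYP-D3(BJ)/def2-SVP in the gas phase is 6.6 kcal/mol higher than counted from the separated molecules. One caution: in a basis of this size each partner borrows the other's basis functions once the two are close, which lowers the complex and the transition state by a few kcal/mol against the separated molecules (basis-set superposition).

That settles the climb, so I go on to where the step leads. The step ends with a reaction energy of -29.7 kcal/mol at ωB97M-V/def2-TZVP//B3LYP-D3(BJ)/def2-SVP in the gas phase, in electronic energy, between the separate, relaxed molecules of the two sides.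

The blind forecast of -27.0 kcal/mol for the reaction energy in electronic energy between the separate, relaxed molecules of the two sides at ωB97M-V/def2-TZVP//B3LYP-D3(BJ)/def2-SVP in the gas phase lies 2.7 kcal/mol over the calculated value.

I also note a reaction energy of -22.5 kcal/mol at ωB97M-V/def2-TZVP//B3LYP-D3(BJ)/def2-SVP in the gas phase, in electronic energy, between the minima at the two ends of the path. I finish with a reaction energy of -17.8 kcal/mol at B3LYP-D3(BJ)/def2-SVP in the gas phase, in electronic energy, between the minima at the two ends of the path.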